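Two bonds have to be made in `C[CH:8]=[N+:1]=[N-:9].FC(F)[C:7]#[CH:3]>>C[C@@H:8]1[N:1]=[N:9][CH:3]=[C:7]1C(F)F`: C8-C7 and N9-C3. C8 carries the methyl group and C7 the difluoromethyl group. As drawn, C8-N1 drops to a single bond, and the triple bond C7-C3 of the alkyne `[CH:3]#[C:7]C(F)F` becomes a double bond in the product `C[C@@H:8]1[N:1]=[N:9][CH:3]=[C:7]1C(F)F`, whose ring holds the five atoms C8, N1, N9, C3 and C7.

As drawn, from left to right, this step is a 1,3-dipolar cycloaddition of a diazo compound to an alkyne.

At the saddle point between the two sides the reacting atoms form a ring of five atoms. That saddle point and the minima on both sides were optimised at B3LYP-D3(BJ)/def2-SVP, and every other level here is a single point on those geometries. How high is the barrier for this one saddle point, and how far does the number differ from level to level? What becomes of the reaction energy?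

Unless the sentence names something else, read every energy as electronic energy at B3LYP-D3(BJ)/def2-SVP in the gas phase and every barrier as measured from the separated molecules.

The first single point uses the basis set of the optimisation: from B3LYP-D3(BJ)/def2-SVP to B3LYP/def2-SVP//B3LYP-D3(BJ)/def2-SVP the barrier, counted from the separated molecules, rises by 5.9 kcal/mol; both barriers are in electronic energy in the gas phase. Staying with that basis set, from B3LYP-D3(BJ)/def2-SVP to ωB97X-D/def2-SVP//B3LYP-D3(BJ)/def2-SVP the barrier, counted from the separated molecules, rises by 2.9 kcal/mol; both barriers are in electronic energy in the gas phase. The same functional with a new basis set comes next: from B3LYP-D3(BJ)/def2-SVP to ωB97X-D/6-311+G(d,p)//B3LYP-D3(BJ)/def2-SVP the barrier, counted from the separated molecules, rises by 3.9 kcal/mol; both barriers are in electronic energy in the gas phase. Keeping that basis set and turning to another functional, from B3LYP-D3(BJ)/def2-SVP to M06-2X/6-311+G(d,p)//B3LYP-D3(BJ)/def2-SVP the barrier, counted from the separated molecules, rises by 2.4 kcal/mol; both barriers are in electronic energy in the gas phase. The remaining single point brings a new functional and a new basis set: from B3LYP-D3(BJ)/def2-SVP to PBE0-D3(BJ)/def2-TZVP//B3LYP-D3(BJ)/def2-SVP the barrier, counted from the separated molecules, rises by 1.7 kcal/mol; both barriers are in electronic energy in the gas phase.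

Now the barriers themselves. The optimisation's own level gives a 6.2 kcal/mol barrier at B3LYP-D3(BJ)/def2-SVP in the gas phase, in electronic energy, above the separated molecules. In the same order as above, the saddle point then carries a 12.1 kcal/mol barrier at B3LYP/def2-SVP//B3LYP-D3(BJ)/def2-SVP in the gas phase, in electronic energy, above the separated molecules. Next stands a 9.1 kcal/mol barrier at ωB97X-D/def2-SVP//B3LYP-D3(BJ)/def2-SVP in the gas phase, in electronic energy, above the separated molecules. The third single point yields a 10.1 kcal/mol barrier at ωB97X-D/6-311+G(d,p)//B3LYP-D3(BJ)/def2-SVP in the gas phase, in electronic energy, above the separated molecules. The fourth yields an 8.6 kcal/mol barrier at M06-2X/6-311+G(d,p)//B3LYP-D3(BJ)/def2-SVP in the gas phase, in electronic energy, above the separated molecules, and the fifth a 7.9 kcal/mol barrier at PBE0-D3(BJ)/def2-TZVP//B3LYP-D3(BJ)/def2-SVP in the gas phase, in electronic energy, above the separated molecules.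

The two ends of the step remain, the separate reactants and the separate product. For the optimisation's own level the calculation has a -60.9 kcal/mol reaction energy at B3LYP-D3(BJ)/def2-SVP in the gas phase, in electronic energy, between the separate, relaxed molecules of the two sides. The single points, in the same order, open with a -55.1 kcal/mol reaction energy at B3LYP/def2-SVP//B3LYP-D3(BJ)/def2-SVP in the gas phase, in electronic energy, between the separate, relaxed molecules of the two sides. Then comes a -66.8 kcal/mol reaction energy at ωB97X-D/def2-SVP//B3LYP-D3(BJ)/def2-SVP in the gas phase, in electronic energy, between the separate, relaxed molecules of the two sides. The third and fourth bring a -63.5 kcal/mol reaction energy at ωB97X-D/6-311+G(d,p)//B3LYP-D3(BJ)/def2-SVP in the gas phase, in electronic energy, between the separate, relaxed molecules of the two sides and a -60.9 kcal/mol reaction energy at M06-2X/6-311+G(d,p)//B3LYP-D3(BJ)/def2-SVP in the gas phase, in electronic energy, between the separate, relaxed molecules of the two sides. The series closes with a -65.5 kcal/mol reaction energy at PBE0-D3(BJ)/def2-TZVP//B3LYP-D3(BJ)/def2-SVP in the gas phase, in electronic energy, between the separate, relaxed molecules of the two sides.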